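`C/[N:5]=[CH:8]\[C:4](C)(O)[OH:6]`

The ring where the bonds change, at the saddle point: four atoms, C4, N5, C8 and O6, for the step `C/[N:5]=[CH:8]\[C:4](C)(O)[OH:6]>>C[N:5]1[C@H:8]([OH:6])[C@@:4]1(C)O`. A class here gathers steps in which the same bonds change; in this step a carbon-nitrogen bond forms, a carbon-oxygen bond forms, a carbon-oxygen bond breaks and a carbon-nitrogen double bond becomes a single bond; its fellow members are steps that start from one molecule, from a public data set, recomputed here. Of a structure only the changing bonds, and which of them have an atom in common, decide on membership; 9 non-hydrogen atoms is the largest member's size.

The reactant is an open-chain imine with a geminal diol at one end, and no atom in it carries a formal charge. N5 bears a methyl group and is double-bonded to C8. C8 bears one hydrogen and is joined to C4. C4 bears a methyl group and two hydroxyl groups, and O6 is the oxygen of one of those hydroxyls. C4-O6 breaks and C8-O6 forms, which hands that hydroxyl group from C4 to C8. C4-N5 forms in the same step, and C8-N5 drops to a single bond. The product is an aziridine, a ring of three atoms, N5, C4 and C8, closed by the new bond between N5 and C4. C8 now bears O6 and its hydrogen, C4 its methyl group and the remaining hydroxyl group, and both carbons have a defined configuration as drawn.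

Measured from the minimum at the reactant end of the path, the two barriers share one level, B3LYP-D3(BJ)/def2-SVP in the gas phase, which also gave geometries and harmonic frequencies; in this class one molecule passes through the saddle point. Zero-point energy is what a molecule's vibrations keep at absolute zero; a barrier takes in its change from starting point to saddle point. This step's barrier goes from 71.9 kcal/mol in electronic energy to 69.6 kcal/mol with zero-point energy: by -2.3 kcal/mol. 64 steps counted for the class: a median correction of -2.2 kcal/mol, four in five between -3.2 kcal/mol and -1.3 kcal/mol; this step's correction lies inside that range. On a further step of the class take 2.2 kcal/mol off the electronic barrier and keep a margin of 1.0 kcal/mol: that held in at least four of five counted steps. What the median correction gives here, 69.7 kcal/mol, misses the computed 69.6 kcal/mol by 0.1 kcal/mol: inside the margin.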